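I start at the far end of `COc1cc(C(=O)c2c[n:8][n:1](-[c:3]3[cH:2]c(C)cc[c:5]3C)[c:4]2[NH2:6])cc(OC)c1OC`, molecule A. Methoxy groups line a benzene ring there. A ketone carbon carries me from that ring into a pyrazole ring. I walk round the pyrazole to N1. N1-C3 is the bond I care about, and it reaches a second benzene ring. One further methyl group sits on that ring, one atom past C2. Of the four atoms beside the axis of molecule A, C5 bears a methyl group, C2 bears a hydrogen, C4 bears an amino group and N8 is bare. The step, each time, is a biaryl-type turn through the plane. I keep that picture in mind for every drawing. OrbMol v2 (a neural network potential) yielded both energies and geometries.

Now I look at `CCOC(=O)c1c[n:11][n:13](-[c:15]2[n:9](C)c(=O)c(C#N)c(-c3ccco3)[n:12]2)[c:14]1[NH2:10]`, molecule B. I begin at the ethyl ester and step onto a pyrazole ring again. From there I reach N13, and N13-C15 is the moving part. C15 belongs to a six-membered ring that holds N9 and N12. That ring also carries a carbonyl group, a cyano group and a furan ring, all on its far side. Around N13-C15 of molecule B, N11 is bare, C14 bears an amino group, N12 is bare and N9 bears a methyl group.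

Last comes `Cc1cc(=O)oc2c[c:20]([OH:21])[c:23](-[c:16]3[c:18](C)c4ccc(O)cc4o[c:24]3=[O:17])[cH:22]c12`, molecule C. I enter at the methyl group on a coumarin unit. I cross its lactone ring to the fused benzene ring and arrive at C23. C23-C16 ties this unit to a second coumarin unit, which has its own hydroxy group on its far benzene ring. Next to the axis of molecule C, C20 bears a hydroxy group, C22 bears a hydrogen, C18 bears a methyl group and C24 bears a carbonyl oxygen. The molecules differ in more than the groups beside the axis.

How do the barriers rank? I want a number for each drawing before I order them. The potential approximates ωB97M-V/def2-TZVPD. I take the drawings in turn, and at each top I note which edge meets which. The zero is the first minimum, with gas-phase electronic energy. I begin with a climb of 10.9 kcal/mol to the saddle point for molecule A. Each barrier comes from one starting conformer only. The angle between the two ring planes of molecule A moves from about 60° through 8° at the top of the barrier to about 65°. At the top of the barrier C4 of molecule A faces C2 and N8 faces C5. Where C4 of molecule A passes C2, the nearest approach is H6···H2 at 1.79 Å. End minus start of molecule A is 0.4 kcal/mol, too little to call one the lower.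

Then I turn to a saddle point 3.3 kcal/mol above the start for molecule B. The angle between the two ring planes of molecule B reads 4° at the top of the barrier, against about 35° in the starting form and about 35° in the final form. At the top of the barrier C14 of molecule B faces N12 and N11 faces N9. At the top of the barrier, where C14 of molecule B meets N12, H10···N12 is down to 2.00 Å. The end minus the start of molecule B is 0.1 kcal/mol, too little to call one the lower. Each molecule has one located saddle point here, and others may exist.

Finally I reach a barrier of 18.0 kcal/mol for molecule C. The twist about C23-C16 of molecule C goes from about 55° in the starting form to 9° at the top of the barrier and to about 55° in the final form. At the top of the barrier C20 of molecule C faces C24 and C22 faces C18. On the edge where C20 of molecule C faces C24, the closest contact at the top of the barrier is H21···O17 at 1.57 Å. C20-O21 of molecule C turns as well on the way. End minus start of molecule C comes to 0.1 kcal/mol, and the two count as level. I now have a number for each drawing, and I line them up. From the lowest barrier to the highest the order is molecule B, molecule A, molecule C.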